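Take the drawing first: `CC(C)(C)[CH:4]=[N+:3]=[N-:1].C1COC([C:6]#[CH:7])O1>>CC(C)(C)[C@H:4]1[N:3]=[N:1][C:6](C2OCCO2)=[CH:7]1`. On the diazo side, C4 carries a hydrogen and a tert-butyl group, and N3 and N1 run out from it as a chain. On the alkyne side, C7 is a bare terminal carbon with one hydrogen. C6 holds the alkyne to a dioxolane, a ring of five atoms with two oxygens, through the carbon that sits between those oxygens. That is all a chemist has to go on before picking up a pencil.

The step drawn here, read from left to right, is a 1,3-dipolar cycloaddition of a diazo compound to an alkyne.

Two bonds form, C4-C7 and N1-C6, and the new ring contains C4, N3, N1, C6 and C7. C4-N3 drops to a single bond, and C7-C6 drops to a double bond. At the saddle point, the reacting atoms form a ring of five atoms.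

The saddle point and the minima on both sides were optimised at B3LYP-D3(BJ)/def2-SVP, and every other level is a single point on those geometries. How high is the barrier at each level? How far apart do the levels put it?

For the energies, unless something else is named, barriers are counted from the complex of the two partners and given in electronic energy, in the gas phase, at B3LYP-D3(BJ)/def2-SVP. The calculation puts the saddle point at a 16.1 kcal/mol barrier in electronic energy above the complex of the two partners at B3LYP-D3(BJ)/def2-SVP in the gas phase. The first single point gives a 14.7 kcal/mol barrier in electronic energy above the complex of the two partners at PBE0-D3(BJ)/def2-SVP//B3LYP-D3(BJ)/def2-SVP in the gas phase. The second single point gives a 17.6 kcal/mol barrier in electronic energy above the complex of the two partners at ωB97X-D/6-311+G(d,p)//B3LYP-D3(BJ)/def2-SVP in the gas phase.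

Now the other end of the path, the ring product. What separates the two ends? The optimisation's own level assigns the step a -52.5 kcal/mol reaction energy in electronic energy between the minima at the two ends of the path at B3LYP-D3(BJ)/def2-SVP in the gas phase. The first single point assigns it a -62.0 kcal/mol reaction energy in electronic energy between the minima at the two ends of the path at PBE0-D3(BJ)/def2-SVP//B3LYP-D3(BJ)/def2-SVP in the gas phase. The second single point assigns it a -57.2 kcal/mol reaction energy in electronic energy between the minima at the two ends of the path at ωB97X-D/6-311+G(d,p)//B3LYP-D3(BJ)/def2-SVP in the gas phase.

Back to the barrier, since that is the figure a chemist carries away from a paper, and to the gap each single point opens from the starting number. For the first of them, set against B3LYP-D3(BJ)/def2-SVP, PBE0-D3(BJ)/def2-SVP//B3LYP-D3(BJ)/def2-SVP lowers the barrier, counted from the complex of the two partners, by 1.4 kcal/mol; both barriers are in electronic energy in the gas phase. For the second, set against B3LYP-D3(BJ)/def2-SVP, ωB97X-D/6-311+G(d,p)//B3LYP-D3(BJ)/def2-SVP raises the barrier, counted from the complex of the two partners, by 1.5 kcal/mol; both barriers are in electronic energy in the gas phase.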